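How high is the barrier of the step `Cc1ccc(/[N:2]=[CH:6]/[O:8][c:1]2ccccc2)cc1>>Cc1ccc([N:2]([CH:6]=[O:8])[c:1]2ccccc2)cc1`, and how far does that number differ from level to level?

On the left, N2 carries a six-membered aromatic ring with a methyl group para to N2, and N2 is double-bonded to C6. C6 carries one hydrogen and O8. O8 carries a phenyl ring through its ring carbon C1. On the right, N2 carries both rings and C6, while C6 keeps its hydrogen and is double-bonded to O8. The phenyl ring has therefore left O8 for N2. C1-N2 forms and C1-O8 breaks. C6-N2 drops to a single bond and O8-C6 rises to a double bond. The ring with the methyl group stays on N2 on both sides. As drawn, from left to right, this step is a Chapman rearrangement.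

The saddle point and the minima on both sides were optimised at B3LYP-D3(BJ)/def2-SVP in the gas phase. Every other level named below is a single point on those geometries. Energies are given in electronic energy at B3LYP-D3(BJ)/def2-SVP in the gas phase, unless something else is named, and a barrier is counted from the reactant at its lowest located minimum. How high does the saddle point stand above the reactant where it was optimised, and what does each single point give for it? What does the step from left to right come to in energy? How far does each single point stand from the optimisation's own number?

The optimised structures give a barrier of 44.5 kcal/mol in electronic energy above the reactant at its lowest located minimum at B3LYP-D3(BJ)/def2-SVP in the gas phase. The first single point on them gives a barrier of 45.3 kcal/mol in electronic energy above the reactant at its lowest located minimum at B3LYP/6-31G(d)//B3LYP-D3(BJ)/def2-SVP in the gas phase. The second gives a barrier of 47.9 kcal/mol in electronic energy above the reactant at its lowest located minimum at M06-2X/6-311+G(d,p)//B3LYP-D3(BJ)/def2-SVP in the gas phase. The third gives a barrier of 43.0 kcal/mol in electronic energy above the reactant at its lowest located minimum at PBE0-D3(BJ)/def2-TZVP//B3LYP-D3(BJ)/def2-SVP in the gas phase.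

Now the two ends of the step, taken in the same sequence. The optimised minima have a reaction energy in electronic energy between the separate, relaxed molecules of the two sides at B3LYP-D3(BJ)/def2-SVP in the gas phase that comes to -18.0 kcal/mol. The first single point on them yields a reaction energy in electronic energy between the separate, relaxed molecules of the two sides at B3LYP/6-31G(d)//B3LYP-D3(BJ)/def2-SVP in the gas phase that comes to -14.0 kcal/mol. The second yields a reaction energy in electronic energy between the separate, relaxed molecules of the two sides at M06-2X/6-311+G(d,p)//B3LYP-D3(BJ)/def2-SVP in the gas phase that comes to -17.8 kcal/mol. The third yields a reaction energy in electronic energy between the separate, relaxed molecules of the two sides at PBE0-D3(BJ)/def2-TZVP//B3LYP-D3(BJ)/def2-SVP in the gas phase that comes to -18.3 kcal/mol.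

That leaves the barrier of each single point set against the optimisation's own barrier. Going from B3LYP-D3(BJ)/def2-SVP to B3LYP/6-31G(d)//B3LYP-D3(BJ)/def2-SVP, in electronic energy in the gas phase, moves the barrier, counted from the reactant at its lowest located minimum, by 0.8 kcal/mol, which counts as about the same. For the second single point, going from B3LYP-D3(BJ)/def2-SVP to M06-2X/6-311+G(d,p)//B3LYP-D3(BJ)/def2-SVP, in electronic energy in the gas phase, raises the barrier, counted from the reactant at its lowest located minimum, by 3.3 kcal/mol. For the third, going from B3LYP-D3(BJ)/def2-SVP to PBE0-D3(BJ)/def2-TZVP//B3LYP-D3(BJ)/def2-SVP, in electronic energy in the gas phase, lowers the barrier, counted from the reactant at its lowest located minimum, by 1.5 kcal/mol.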